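Study notes, one change in a dipole addition. The acetyl member as drawn: `C/[N+:3]([CH2-:8])=[CH:4]/[C:2](C)=O.COC[CH:1]=[CH2:5]>>COC[C@H:1]1[CH2:8][N:3](C)[C@H:4]([C:2](C)=O)[CH2:5]1`. The alkene `[CH2:5]=[CH:1]COC` carries a methoxymethyl group on C1, and C5 is a bare methylene end. The dipole `[CH2-:8]/[N+:3](C)=[CH:4]\[C:2](C)=O` has a methyl group on N3, a bare methylene at C8, and an acetyl group on C4, joined through C2. The hydrogen member is `C[N+:3](=[CH2:4])[CH2-:8].COC[CH:1]=[CH2:5]>>COC[C@H:1]1[CH2:8][N:3](C)[CH2:4][CH2:5]1`. Its alkene and the methyl group on N3 stay as they were, and C4 carries hydrogen in place of the acetyl group. So the one change sits on an atom that gains a bond. In both members C4-C5 forms and C8-C1 forms, and a ring of five atoms closes through N3.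

The forecaster reasoned that the alkene is unactivated and that the height of the dipole's occupied orbital would govern the pairing. It expected the parent dipole of the hydrogen member to have a very high occupied orbital. It expected the carbonyl on C4 to conjugate with the dipole and to pull that orbital down. The forecaster concluded that the hydrogen member should have the lower barrier and named a figure for the gap.

Energies from here on need their convention: unless something else is named, barriers are counted from the separated molecules and given in electronic energy, in the gas phase, at ωB97M-V/def2-TZVP//B3LYP-D3(BJ)/def2-SVP. As to the direction, the blind forecast that the hydrogen member would have the lower barrier holds: the barrier in electronic energy above the separated molecules at ωB97M-V/def2-TZVP//B3LYP-D3(BJ)/def2-SVP in the gas phase for the acetyl member, 4.8 kcal/mol, is higher than that for the hydrogen member, -1.5 kcal/mol. The blind forecast of 7.0 kcal/mol for the gap by which the hydrogen member would lie below the other, both barriers taken in electronic energy above the separated molecules at ωB97M-V/def2-TZVP//B3LYP-D3(BJ)/def2-SVP in the gas phase, came out 0.7 kcal/mol too large, which counts as a hit. Put as one number for the group on C4, the calculation has it that the barrier in electronic energy above the separated molecules at ωB97M-V/def2-TZVP//B3LYP-D3(BJ)/def2-SVP in the gas phase of the acetyl member lies 6.3 kcal/mol above that of the hydrogen member.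

The transition states now, one bond at a time. A note on terms for what comes: by bond order is meant the Wiberg bond order in the IAO basis, by charge the IAO charge, at B3LYP-D3(BJ)/def2-SVP. The acetyl group stands on C4. The bond to ask about now is C4-C5. The two members are about the same in the C4-C5 distance, the charge on C5 and the charge on C1, all at the transition state. Then C8-C1, at the other end of the dipole: C8-C1 at the transition state of the acetyl member, 2.20 Å, is shorter than that bond at the transition state of the hydrogen member, 2.51 Å.

Each member on its own next. Across the two forming bonds of the acetyl member, C4-C5 at the transition state of the acetyl member, 2.48 Å, is longer than C8-C1, 2.20 Å. For the hydrogen member, C4-C5 at the transition state of the hydrogen member, 2.49 Å, and C8-C1, 2.51 Å, are about the same, and at the transition state of the hydrogen member, C4-C5 and C8-C1 are about equally far along. The transition state is early in both members.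

On the dipole's two ends, C4 and C8, the calculation shows this: the charge on C4 at the transition state of the hydrogen member, -0.29 e, is more negative than that at the transition state of the acetyl member, -0.18 e, and the charge on C8 at the transition state of the hydrogen member, -0.31 e, is more negative than that at the transition state of the acetyl member, -0.19 e. As for where the step ends, the reaction energy in electronic energy between the separate, relaxed molecules of the two sides at ωB97M-V/def2-TZVP//B3LYP-D3(BJ)/def2-SVP in the gas phase for the acetyl member, -58.2 kcal/mol, is higher than that for the hydrogen member, -75.9 kcal/mol.

And the C8-C1 distance at the transition state beside the barrier?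

In this pair the lower barrier in electronic energy above the separated molecules at ωB97M-V/def2-TZVP//B3LYP-D3(BJ)/def2-SVP in the gas phase goes with the longer C8-C1 distance at the transition state.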